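Which way round do these two molecules join, and what does the calculation say about each orientation?

Let us begin with what the two ways have in common, and take the reaction as drawn for one of them: `Br[C:4]#[N+:2][O-:3].C/[CH:1]=[CH:8]\c1cc(F)cc(F)c1>>C[C@@H:1]1[O:3][N:2]=[C:4](Br)[C@@H:8]1c1cc(F)cc(F)c1`. Both ways start from the same partners, `Br[C:4]#[N+:2][O-:3]` and `C/[CH:1]=[CH:8]\c1cc(F)cc(F)c1`. One partner is a chain of three atoms, C4, N2 and O3, with bromine on C4, a formal positive charge on N2 and a formal negative charge on O3. The other has a carbon-carbon double bond, with a methyl group on C1 and a difluorophenyl ring on C8.

Whichever way they meet, two new bonds form, and C1, C8, C4, N2 and O3 close a five-membered ring. C8-C1 drops to a single bond. In the ring as drawn, C4 and N2 are joined by a double bond.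

The two paths part at one point: which carbon of the double bond receives C4, and which receives O3. On path 2, C4-C8 forms and O3-C1 forms, giving `C[C@@H:1]1[O:3][N:2]=[C:4](Br)[C@@H:8]1c1cc(F)cc(F)c1`. On path 1, C4-C1 forms and O3-C8 forms, giving `C[C@H]1C(Br)=NO[C@H]1c1cc(F)cc(F)c1`. Look at the ring oxygen in each drawing: it is bound to the carbon with the methyl group in the path 2 product, and to the carbon with the difluorophenyl ring in the path 1 product.

Now we can put the open questions. How long are the new bonds at each transition state? How high is each barrier? And where do the two transition states differ?

Take the geometry to begin with. At each transition state the reacting atoms form a ring of five atoms. The optimised structure on path 2 has lengths of 2.25 Å for C4-C8 and 2.35 Å for O3-C1 at the transition state of path 2. Its counterpart on path 1 has lengths of 2.24 Å for C4-C1 and 2.48 Å for O3-C8 at the transition state of path 1.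

Next come the barriers. Energies are given in electronic energy at ωB97M-V/def2-TZVP//B3LYP-D3(BJ)/def2-SVP in the gas phase and a barrier is counted from the separated molecules, unless something else is named. In the calculation, going from path 2 to path 1 raises the barrier in electronic energy above the separated molecules at ωB97M-V/def2-TZVP//B3LYP-D3(BJ)/def2-SVP in the gas phase by 1.9 kcal/mol, from 9.9 kcal/mol to 11.8 kcal/mol. Setting the two paths side by side, path 2 is favoured over path 1, of the paths computed.

What separates the two transition states? Charge is a good place to look, and here charges are IAO charges and bond orders are Wiberg bond orders in the IAO basis, at B3LYP-D3(BJ)/def2-SVP. At the two atoms of the chain, the two paths are about the same in the charge on C4 and the charge on O3, all at the transition state. Our attention therefore moves to the two carbons of the original double bond. Path 2 shows C8 with a charge of -0.16 e at the transition state of path 2 and C1 with a charge of -0.07 e. Path 1 shows C8 with a charge of -0.12 e at the transition state of path 1 and C1 with a charge of -0.13 e.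

Where does each saddle point stand along its path? The calculation is plain on this: the transition state is early in both paths.

Now turn to the two ring products, and the reaction energy in electronic energy between the separate, relaxed molecules of the two sides at ωB97M-V/def2-TZVP//B3LYP-D3(BJ)/def2-SVP in the gas phase on path 2, -58.8 kcal/mol, is lower than that on path 1, -57.7 kcal/mol.

There is also a second pair of barriers to place beside the first: the barrier in electronic energy above the separated molecules at B3LYP-D3(BJ)/def2-SVP in the gas phase on path 2, 5.1 kcal/mol, and that on path 1, 6.0 kcal/mol, are about the same.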